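Bonds to make and break, read off the drawing `FC(F)[C:2]#[N+:3][S-:7].CO[C@H](C)[CH:4]=[O:6]>>CO[C@H](C)[C@@H:4]1[S:7][N:3]=[C:2](C(F)F)[O:6]1`: C2-O6 and S7-C4 are new on the product side, C2-N3 is triple on the left and double on the right, and O6-C4 drops to a single bond. The step drawn here, read from left to right, is a 1,3-dipolar cycloaddition of a nitrile sulfide to a carbonyl group.

Now the molecules. On the left is the nitrile sulfide `FC(F)[C:2]#[N+:3][S-:7]`, a linear-drawn chain of C2, N3 and S7, with the formal plus on N3 and the formal minus on the terminal S7. C2 carries a difluoromethyl group. Its partner is the aldehyde `CO[C@H](C)[CH:4]=[O:6]`: C4 is double-bonded to O6 and carries one hydrogen and a side-chain carbon, which holds a methoxy group, a methyl group and a hydrogen. On the right is one molecule, `CO[C@H](C)[C@H:4]1[O:6][C:2](C(F)F)=[N:3][S:7]1`, with a five-membered ring and no formal charges. Note the orientation: S7 ends up between N3 and C4, and O6 between C4 and C2. C2 has three neighbours in the ring product: N3, O6 and the difluoromethyl carbon. C4 has four: S7, O6, its hydrogen and the side-chain carbon. It is drawn as a stereocentre with a defined configuration.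

Reaction energies are differences between the separate, relaxed molecules of the two sides; both levels are run on one set of geometries, from B3LYP-D3(BJ)/def2-SVP; electronic energies in the gas phase are used throughout. From B3LYP/def2-SVP to B3LYP-D3(BJ)/def2-SVP this step's reaction energy goes from -33.8 kcal/mol to -41.5 kcal/mol: the reaction energy shifts by -7.7 kcal/mol. Over 63 counted steps of this class, the shift has a median of -7.3 kcal/mol, eight of ten from -9.4 kcal/mol to -5.6 kcal/mol; this step is among those counted and lies inside that span. With a further step of this class in hand, its reaction energy at B3LYP/def2-SVP less 7.3 kcal/mol stands for the one at B3LYP-D3(BJ)/def2-SVP; the margin is 2.1 kcal/mol (how far the span above reaches from its median); the margin is on the shift between the two levels alone, not on how accurate either level is. Worked on this step, -33.8 kcal/mol less 7.3 kcal/mol makes -41.1 kcal/mol, against -41.5 kcal/mol at B3LYP-D3(BJ)/def2-SVP, a gap of 0.4 kcal/mol, inside the margin. B3LYP-D3(BJ)/def2-SVP puts this step's reaction energy too high: on the same geometries ωB97M-V/def2-TZVP gives -49.1 kcal/mol.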